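Exam question: for the step `C/[N:2]=[C:8](C)/[CH:6]=[C:4](/C=O)[CH3:7]>>C[NH:2]/[C:8](C)=[CH:6]\[C:4](C=O)=[CH2:7]`, how high is the barrier and what is the reaction energy at each level of theory, on one set of optimised structures?

H7-N2 has to be made and H7-C7 has to be broken. The hydrogen H7 sits on C7, the methyl carbon attached to C4, and its new partner is N2, the nitrogen that also carries a methyl group. Between these two ends runs the chain N2, C8, C6, C4, C7, with double bonds drawn at C8-N2 and C4-C6. Along this chain, C8-N2 drops to a single bond, C6-C8 rises to a double bond, C4-C6 drops to a single bond and C7-C4 rises to a double bond. The formyl group on C4 and the methyl group on C8 stay in place as drawn.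

The step drawn here, read from left to right, is a [1,5] sigmatropic shift of hydrogen from a methyl group, cis to the imine carbon and facing the lone pair of nitrogen, to the nitrogen of a 1-azadiene, giving a dienamine.

The saddle point and the minima on both sides were optimised at B3LYP-D3(BJ)/def2-SVP in the gas phase, and every other level here is a single point on those structures. What remains open is numerical. How high does the saddle point stand above the reactant? Does the product lie above or below the reactant? How far do these two values differ from one level to the next?

Energies are given in electronic energy at B3LYP-D3(BJ)/def2-SVP in the gas phase and a barrier is counted from the reactant at its lowest located minimum, unless something else is named.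

At the level of the geometry, the calculation arrives at a 25.1 kcal/mol barrier at B3LYP-D3(BJ)/def2-SVP in the gas phase, in electronic energy, above the reactant at its lowest located minimum. The reaction energy for the same step comes out as a -1.2 kcal/mol reaction energy at B3LYP-D3(BJ)/def2-SVP in the gas phase, in electronic energy, between the reactant and the product, each at its lowest located minimum.

A change of basis set alone comes next, and this single point yields a 28.6 kcal/mol barrier at B3LYP-D3(BJ)/6-31G(d)//B3LYP-D3(BJ)/def2-SVP in the gas phase, in electronic energy, above the reactant at its lowest located minimum. For the product it yields a 3.1 kcal/mol reaction energy at B3LYP-D3(BJ)/6-31G(d)//B3LYP-D3(BJ)/def2-SVP in the gas phase, in electronic energy, between the reactant and the product, each at its lowest located minimum. As for the shift, going from B3LYP-D3(BJ)/def2-SVP to B3LYP-D3(BJ)/6-31G(d)//B3LYP-D3(BJ)/def2-SVP, in electronic energy in the gas phase, raises the barrier, counted from the reactant at its lowest located minimum, by 3.5 kcal/mol.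

What of a level that differs from the geometry's own in both functional and basis set? One such single point brings a 25.0 kcal/mol barrier at PBE0-D3(BJ)/def2-TZVP//B3LYP-D3(BJ)/def2-SVP in the gas phase, in electronic energy, above the reactant at its lowest located minimum. Beside it stands a -0.2 kcal/mol reaction energy at PBE0-D3(BJ)/def2-TZVP//B3LYP-D3(BJ)/def2-SVP in the gas phase, in electronic energy, between the reactant and the product, each at its lowest located minimum. Here the shift is this: going from B3LYP-D3(BJ)/def2-SVP to PBE0-D3(BJ)/def2-TZVP//B3LYP-D3(BJ)/def2-SVP, in electronic energy in the gas phase, moves the barrier, counted from the reactant at its lowest located minimum, by 0.1 kcal/mol: the two values count as about the same.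

The two remaining levels share one basis set, with a different functional in each. The first of them has a 28.8 kcal/mol barrier at M06-2X/6-311+G(d,p)//B3LYP-D3(BJ)/def2-SVP in the gas phase, in electronic energy, above the reactant at its lowest located minimum, and with it comes a 2.1 kcal/mol reaction energy at M06-2X/6-311+G(d,p)//B3LYP-D3(BJ)/def2-SVP in the gas phase, in electronic energy, between the reactant and the product, each at its lowest located minimum. For this single point, going from B3LYP-D3(BJ)/def2-SVP to M06-2X/6-311+G(d,p)//B3LYP-D3(BJ)/def2-SVP, in electronic energy in the gas phase, raises the barrier, counted from the reactant at its lowest located minimum, by 3.7 kcal/mol.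

The second has a 28.5 kcal/mol barrier at ωB97X-D/6-311+G(d,p)//B3LYP-D3(BJ)/def2-SVP in the gas phase, in electronic energy, above the reactant at its lowest located minimum, and with it comes a 1.7 kcal/mol reaction energy at ωB97X-D/6-311+G(d,p)//B3LYP-D3(BJ)/def2-SVP in the gas phase, in electronic energy, between the reactant and the product, each at its lowest located minimum. For this last single point, going from B3LYP-D3(BJ)/def2-SVP to ωB97X-D/6-311+G(d,p)//B3LYP-D3(BJ)/def2-SVP, in electronic energy in the gas phase, raises the barrier, counted from the reactant at its lowest located minimum, by 3.4 kcal/mol.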